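The bonds that have to break in `CC(C)(C)[C:2]1=[CH:3][C@H:9]2O[C@@H:1]1[CH:5]=[CH:8]2>>CC(C)(C)[c:2]1[cH:3][cH:9]o[cH:1]1.[CH:8]#[CH:5]` are C9-C8 and C1-C5, and no link between two atoms unconnected in the reactant has to be made. The step drawn here, read from left to right, is a retro-Diels-Alder loss of an alkyne from a 7-oxanorbornadiene to a furan.

The reactant is a bicycle in which C1 and C9 are joined by three bridges: the oxygen, the alkene pair C2 and C3, and the alkene pair C5 and C8. C1 and C9 each bear one hydrogen, as do C5 and C8. The one substituent is a tert-butyl group on C2, the alkene carbon bonded to C1, while its partner C3 bears a hydrogen. The product side holds two separate molecules. One is ethyne, built from C5 and C8, with C5-C8 drawn double in the reactant and triple in the product. The other is a furan, a ring of five atoms. In the furan as drawn, C2-C1 rises to a double bond, C9-C3 rises to a double bond, and C3-C2 drops to a single bond. The oxygen stands between C1 and C9 in this ring, and the tert-butyl group occupies a ring carbon one position removed from the oxygen.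

Each reaction energy is taken between the separate, relaxed molecules of the two sides; the geometries come from B3LYP-D3(BJ)/def2-SVP and stay the same at both levels; electronic energies in the gas phase are used throughout. For this step the calculation gives a reaction energy of 9.0 kcal/mol at B3LYP/def2-SVP and of 14.9 kcal/mol at B3LYP-D3(BJ)/def2-SVP; the shift is +5.9 kcal/mol. In this class, with 242 steps counted, the shift has its median at +7.0 kcal/mol; +5.5 kcal/mol to +10.2 kcal/mol holds eight of ten; this step is among those counted and lies inside that span. For a further step in this class, the class's rule gives that step's reaction energy at B3LYP-D3(BJ)/def2-SVP as the one at B3LYP/def2-SVP plus 7.0 kcal/mol; 3.2 kcal/mol is the margin, that span's farthest reach from its median; the margin is on the shift between the two levels alone, not on how accurate either level is. Worked on this step, 9.0 kcal/mol plus 7.0 kcal/mol makes 16.0 kcal/mol; the value computed at B3LYP-D3(BJ)/def2-SVP is 14.9 kcal/mol, a gap of 1.1 kcal/mol, inside the margin.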